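We begin with the two molecules on the board, `Clc1ccc([CH:5]=[N+:9]=[N-:2])cc1` and `FC(F)C[C:3]#[CH:7]`. In the diazo molecule, C5 carries one hydrogen and the chlorophenyl ring, and it is joined to N9, with N2 as the terminal nitrogen. In the alkyne, the triple bond runs between C3 and C7: C7 is the terminal carbon with its hydrogen, and C3 carries the methylene that leads to the difluoromethyl end. Each molecule offers two ends to the other, so they can meet in two ways, and each way closes a five-membered ring.

One way runs `Clc1ccc([CH:5]=[N+:9]=[N-:2])cc1.FC(F)C[C:3]#[CH:7]>>FC(F)C[C:3]1=[CH:7][N:2]=[N:9][C@@H:5]1c1ccc(Cl)cc1`. Here C5-C3 forms and N2-C7 forms. In that ring, C5 stands between N9 and C3, and C7, with its hydrogen, is bound to N2. The other way runs `Clc1ccc([CH:5]=[N+:9]=[N-:2])cc1.FC(F)C[C:3]#[CH:7]>>FC(F)C[C:3]1=[CH:7][C@H:5](c2ccc(Cl)cc2)[N:9]=[N:2]1`. Here C5-C7 forms and N2-C3 forms. In this ring, C5 stands between N9 and C7, and C3, with its chain, is bound to N2. On both paths, C5-N9 drops to a single bond, and the triple bond between C3 and C7 ends up as a double bond.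

So we have questions to put. How far have the new bonds come at each transition state? How high is each barrier? Can the calculation separate the two paths? What reaction energy does each path end on?

Geometry comes ahead of any energy. At each saddle point the reacting atoms form a ring of five atoms. For progress along each bond we use one scale: bond orders are Wiberg bond orders in the IAO basis, at B3LYP-D3(BJ)/def2-SVP. Take the path that joins C5 to C3: the optimised structure has 2.28 Å for C5-C3 and 2.24 Å for N2-C7 at the transition state of the substituted carbon at carbon path. C5-C3 stands at 29% of its change in bond order, and N2-C7 stands at 26% of its change in bond order.

Now we turn to the path that joins C5 to C7, where the alkyne presents its other end. Its optimised structure has 2.21 Å for C5-C7 and 2.35 Å for N2-C3 at the transition state of the substituted carbon at nitrogen path. C5-C7 stands at 31% of its change in bond order, and N2-C3 stands at 23% of its change in bond order.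

With both structures on the board, we can ask how high the barriers are. For the energies, what follows is electronic energy at ωB97M-V/def2-TZVP on geometries from B3LYP-D3(BJ)/def2-SVP in the gas phase, with each barrier counted from the separated molecules, wherever nothing else is named. Each path has its barrier, and the calculation sets them side by side: the barrier in electronic energy above the separated molecules at ωB97M-V/def2-TZVP//B3LYP-D3(BJ)/def2-SVP in the gas phase on the substituted carbon at carbon path, 15.1 kcal/mol, and that on the substituted carbon at nitrogen path, 15.7 kcal/mol, are about the same. Looking at the gap between them, the barrier in electronic energy above the separated molecules at ωB97M-V/def2-TZVP//B3LYP-D3(BJ)/def2-SVP in the gas phase of the substituted carbon at nitrogen path and that of the substituted carbon at carbon path lie 0.6 kcal/mol apart, which counts as about the same. Can we name one path over the other? In the calculation, the substituted carbon at carbon path and the substituted carbon at nitrogen path lie too close to name a winner.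

Next we ask what sets the two transition states apart. Do the two new bonds on the substituted carbon at carbon path keep pace with each other? At the transition state of the substituted carbon at carbon path, C5-C3 and N2-C7 are about equally far along. Where along the path does each saddle point stand? The transition state is early in both paths.

Now we look at the far side of each saddle point, at the two ring products. The reaction energy in electronic energy between the separate, relaxed molecules of the two sides at ωB97M-V/def2-TZVP//B3LYP-D3(BJ)/def2-SVP in the gas phase on the substituted carbon at carbon path, -53.9 kcal/mol, and that on the substituted carbon at nitrogen path, -54.4 kcal/mol, are about the same. A closing pair of barriers comes from the geometry calculation itself: the barrier in electronic energy above the separated molecules at B3LYP-D3(BJ)/def2-SVP in the gas phase on the substituted carbon at nitrogen path, 11.8 kcal/mol, is higher than that on the substituted carbon at carbon path, 10.0 kcal/mol.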